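`C/[N:2]=[N+:5](\C)[N-:4]C(=O)CC#N.CO[C:1]#[CH:7]`

Methyl groups sit on N2 and N5, a cyanoacetyl group sits on N4, a methoxy group sits on C1 and a hydrogen sits on C7 in `C/[N:2]=[N+:5](\C)[N-:4]C(=O)CC#N.CO[C:1]#[CH:7]>>CO[C:1]1=[CH:7][N:4](C(=O)CC#N)[N:5](C)[N:2]1C`. The step drawn here, read from left to right, is a 1,3-dipolar cycloaddition of an azimine to an alkyne.

The azimine is an open chain of three nitrogens, with N5 in the middle and N2 and N4 at the ends. N5 carries the formal positive charge and N4 the formal negative charge, and N2-N5 is drawn as a double bond. The carbon attached to N4 is a carbonyl carbon, and a methylene group links it to the cyano group. The alkyne partner is a terminal alkyne, and C1 and C7 are the two carbons of its triple bond. Two bonds form. N2-C1 joins the methylated end of the chain to the carbon with the methoxy group, and N4-C7 joins the acylated end to the carbon with the hydrogen. N2-N5 drops to a single bond. C1-C7, triple in the alkyne, is a double bond in the product. The product has no formal charges, and its ring has five atoms: C1, C7, N4, N5 and N2.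

Barriers are heights above the separated molecules; the geometries are those optimised in the gas phase, and a solvent model enters by single-point energies on them; every barrier here is an electronic energy at B3LYP-D3(BJ)/def2-SVP. In the gas phase this step's barrier is 4.7 kcal/mol; in a conductor-like polarizable continuum model of toluene it is 7.0 kcal/mol; the shift with the change of medium is +2.3 kcal/mol. In the class as counted, 406 steps, the shifts centre on a median of +2.0 kcal/mol, with eight of ten inside +0.8 kcal/mol to +3.3 kcal/mol; this step belongs to those counted and lies within that span. For a further step that belongs to this class, to get the barrier in the conductor-like model of toluene, add 2.0 kcal/mol to the one in the gas phase, plus or minus 1.3 kcal/mol, the span's greatest distance from the median; such a margin leaves the continuum model's own error aside; the margin of this class is larger than half of its median shift (1.3 kcal/mol against 2.0 kcal/mol): in eight of ten counted steps the barrier shifts the same way, by +0.8 kcal/mol at one end and +3.3 kcal/mol at the other. This step's barrier by the rule is 4.7 kcal/mol plus 2.0 kcal/mol, which is 6.7 kcal/mol, while the conductor-like model of toluene gives 7.0 kcal/mol, so that 0.3 kcal/mol lies between the two, inside the margin; the barrier in the gas phase, left as it is, lies 2.3 kcal/mol from the value computed in the conductor-like model of toluene.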